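In the reactant `C[Si:2](C)(C)[N:3](c1ccc(F)cc1)[CH:9]=[O:6]`, the nitrogen N3 carries three groups: a trimethylsilyl group bonded through Si2, a para-fluorophenyl ring, and a formyl group made up of C9, its hydrogen and the doubly bonded oxygen O6. This molecule is a formamide with silicon on its nitrogen. The product is `C[Si:2](C)(C)[O:6]/[CH:9]=[N:3]/c1ccc(F)cc1`, a silyl formimidate, in which the trimethylsilyl group is bonded to oxygen and the carbon C9 bears a hydrogen, O6 and a double bond to the aryl-bearing nitrogen. The step drawn here, read from left to right, is a 1,3-shift of a silyl group from nitrogen to oxygen. Both molecules are neutral as drawn, and neither side carries a formal charge on any atom. The Si2-O6 bond is new on the product side, and the Si2-N3 bond is gone. Within the three-atom chain N3, C9 and O6, N3-C9 rises to a double bond, and C9-O6 drops to a single bond. In the reactant, O6 is bonded to C9 alone and N3 has three neighbours. In the product, O6 has two neighbours, Si2 and C9, and N3 has two, C9 and the ring carbon that carries it.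
Both levels are run on one set of geometries, from B3LYP-D3(BJ)/def2-SVP; by reaction energy is meant the difference between the reactant and the product, each at its lowest located minimum; all energies are electronic energies in the gas phase. The reaction energy of this step is 2.4 kcal/mol at B3LYP-D3(BJ)/def2-SVP, 0.8 kcal/mol at ωB97M-V/def2-TZVP, a shift of -1.6 kcal/mol. Within the class, over 201 counted steps, shifts run from -2.9 kcal/mol to -1.3 kcal/mol in eight cases of ten, with a median of -1.7 kcal/mol; among those counted, this step lies inside that span. On a further step of the class, its reaction energy at B3LYP-D3(BJ)/def2-SVP less 1.7 kcal/mol stands for the one at ωB97M-V/def2-TZVP, with a margin of 1.2 kcal/mol, that span's farthest reach from its median; that margin is on the change of level alone; 1.2 kcal/mol of margin on a median of 1.7 kcal/mol is more than half: what carries to a further step is the direction of the shift more than its size. On this step: 2.4 kcal/mol less 1.7 kcal/mol gives 0.7 kcal/mol; at ωB97M-V/def2-TZVP the calculation gives 0.8 kcal/mol, 0.1 kcal/mol away, inside the margin; taken over unchanged, the value at B3LYP-D3(BJ)/def2-SVP would lie 1.6 kcal/mol from the one at ωB97M-V/def2-TZVP.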